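In `C=CC[N+:9](=[CH2:1])[O-:7].c1ccc([C:8]#[CH:3])nc1>>C=CC[N:9]1[CH2:1][CH:3]=[C:8](c2ccccn2)[O:7]1` the bonds to be made are C1-C3 and O7-C8, and no bond is broken outright as drawn. The step drawn here, read from left to right, is a 1,3-dipolar cycloaddition of a nitrone to an alkyne. The nitrone `C=CC[N+:9](=[CH2:1])[O-:7]` has a formal positive charge on N9 and a formal negative charge on O7, and its C1 is a methylene end joined to N9 by a double bond. C1 carries two hydrogens and no substituent. O7 is bonded to N9 alone. N9 also bears an allyl group, attached through the methylene carbon of that group, and the terminal carbon-carbon double bond of the allyl group stands two bonds away from N9. The alkyne `[CH:3]#[C:8]c1ccccn1` is terminal: C3 carries one hydrogen, and C8 carries a pyridine ring, attached through the ring carbon next to the ring nitrogen. That nitrogen therefore stands two bonds from C8.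

The two ends of the nitrone meet the two alkyne carbons in one definite sense. The methylene end C1 bonds to C3, the carbon with the hydrogen, and O7 bonds to C8, the carbon with the pyridine ring. C1-N9 drops to a single bond. C3-C8 is a triple bond in the alkyne and a double bond in the product. The formal charges on N9 and O7 are gone in the product `C=CC[N:9]1[CH2:1][CH:3]=[C:8](c2ccccn2)[O:7]1`, a neutral molecule with a five-membered ring that runs through N9, C1, C3, C8 and O7 and closes where O7 is joined to N9. In that ring, N9 keeps the allyl group, C1 keeps its two hydrogens, C3 keeps its hydrogen, and C8 keeps the pyridine ring, which now stands on a ring carbon bonded to O7. The allyl double bond and the pyridine ring appear in the product as they appear in the reactants. In the calculation, the reacting atoms form a ring of five atoms at the saddle point, and the path runs from that saddle point down to both ends.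

At B3LYP-D3(BJ)/def2-SVP in the gas phase: electronic energies, counted from the complex of the two partners; a bond's progress is the share made of its change in Wiberg bond order between the path's two ends. This step's barrier is 11.3 kcal/mol and its reaction energy -44.2 kcal/mol. The saddle point has C1-C3 at 2.08 Å (bond order 0.40) and O7-C8 at 2.33 Å (bond order 0.21). At the saddle point the two forming bonds have come 29% of their way on the mean; its class, 223 steps computed alike, has a median of 31%, with eight of ten from 28% to 33%: this step lies at the lower edge of that span, within a point of its end. Of these steps the half with a reaction energy of -43.3 kcal/mol or under has its saddle points at a median of 29%, the other half at 32%: in this class the bonds have come less far at the saddle points of the more downhill steps; this step is of the more downhill half. Three classes computed alike, in the order of their median reaction energies, each with that median and with the median of how far the bonds have come at its saddle points: this step's own class, 223 steps: -43.3 kcal/mol, 31%; 2,117 steps of the kind a Claisen-type [3,3]-sigmatropic rearrangement of an allyl vinyl or allyl aryl ether, sulfide or amine: -16.3 kcal/mol, 44%; 632 steps of the kind an electrocyclic ring opening of a cyclobutenone to a vinylketene: -1.5 kcal/mol, 59%. Eight of ten or more of the steps of this step's class keep within 3 points of its median; allow for as much on a next step of the class; less far the more downhill that next step is.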